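In `CCC[C:8]#[N+:4][S-:3].c1coc([CH:1]=[CH2:5])c1>>CCC[C:8]1=[N:4][S:3][C@@H:1](c2ccco2)[CH2:5]1`, a propyl chain sits on C8, at the carbon end of the chain of C8, N4 and S3, where N4 bears a formal positive charge and S3 a formal negative one. In the other molecule, C1 carries a furan ring, attached through the ring carbon next to the oxygen, and C5 is a bare methylene end. As drawn, from left to right, this step is a 1,3-dipolar cycloaddition of a nitrile sulfide to an alkene. Two bonds form, C8-C5 and S3-C1. C5-C1 drops to a single bond, and C8-N4, a triple bond on the left, is drawn as a double bond on the right. The product is drawn with a new five-membered ring that holds nitrogen and sulfur side by side, and the furan ring and the propyl chain appear unchanged on both sides.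

The forecaster reasoned that nitrile sulfides are weakly bound, high-energy dipoles that should be very reactive. It reasoned that the furyl group should narrow the frontier gap further. A low barrier would be the result of both points. The forecaster argued that two new bonds would replace the alkene double bond and the weak bonding of the dipole. It expected a strongly exothermic step from this exchange.

For the numbers that come next, energies are given in electronic energy at ωB97M-V/def2-TZVP//B3LYP-D3(BJ)/def2-SVP in the gas phase, unless something else is named, and a barrier is counted from the separated molecules. For the saddle point between the two sides, the calculation gives a barrier of 8.6 kcal/mol in electronic energy above the separated molecules at ωB97M-V/def2-TZVP//B3LYP-D3(BJ)/def2-SVP in the gas phase. The blind forecast of 9.0 kcal/mol for the barrier in electronic energy above the separated molecules at ωB97M-V/def2-TZVP//B3LYP-D3(BJ)/def2-SVP in the gas phase was 0.4 kcal/mol too high, which counts as a hit.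

The same structures can also be taken to other levels of theory. Side by side, the barrier in electronic energy above the separated molecules in the gas phase, always with the saddle point and the minima on both sides as optimised at B3LYP-D3(BJ)/def2-SVP, comes to 2.0 kcal/mol at B3LYP-D3(BJ)/def2-SVP, 11.3 kcal/mol at B3LYP/6-31G(d), 4.4 kcal/mol at PBE0-D3(BJ)/def2-TZVP, 8.5 kcal/mol at ωB97X-D/6-311+G(d,p) and 8.6 kcal/mol at ωB97M-V/def2-TZVP. Going from B3LYP-D3(BJ)/def2-SVP to B3LYP/6-31G(d)//B3LYP-D3(BJ)/def2-SVP, in electronic energy in the gas phase, raises the barrier, counted from the separated molecules, by 9.3 kcal/mol. Next, going from B3LYP-D3(BJ)/def2-SVP to PBE0-D3(BJ)/def2-TZVP//B3LYP-D3(BJ)/def2-SVP, in electronic energy in the gas phase, raises the barrier, counted from the separated molecules, by 2.4 kcal/mol. Finally, going from B3LYP-D3(BJ)/def2-SVP to ωB97X-D/6-311+G(d,p)//B3LYP-D3(BJ)/def2-SVP, in electronic energy in the gas phase, raises the barrier, counted from the separated molecules, by 6.5 kcal/mol.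

The path then leads to the closed ring of the product. The step has a -38.1 kcal/mol reaction energy in electronic energy between the minima at the two ends of the path at ωB97M-V/def2-TZVP//B3LYP-D3(BJ)/def2-SVP in the gas phase. The same minima show a -29.1 kcal/mol reaction energy in electronic energy between the minima at the two ends of the path at B3LYP-D3(BJ)/def2-SVP in the gas phase. The separated species give a -47.5 kcal/mol reaction energy in electronic energy between the separate, relaxed molecules of the two sides at ωB97M-V/def2-TZVP//B3LYP-D3(BJ)/def2-SVP in the gas phase. The blind forecast of -50.0 kcal/mol for the reaction energy in electronic energy between the separate, relaxed molecules of the two sides at ωB97M-V/def2-TZVP//B3LYP-D3(BJ)/def2-SVP in the gas phase was 2.5 kcal/mol too low.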